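The step under discussion is `CC(C)[c:9]1[cH:5][cH:10][c:1]([O:13][CH2:7][CH:6]=[CH2:12])[cH:2][cH:4]1>>CC(C)[C:9]1=[CH:5][C@H:10]([CH2:12][CH:6]=[CH2:7])[C:1](=[O:13])[CH:2]=[CH:4]1`. On the left, O13 links ring carbon C1 to the allyl chain through C7, and that chain runs on through C6 to the terminal C12. Ring carbon C10, which bears a hydrogen, stands next to C1, and the isopropyl group stands on C9, across the ring from C1. The step drawn here, read from left to right, is a Claisen-type [3,3]-sigmatropic rearrangement of an allyl vinyl or allyl aryl ether, sulfide or amine. As drawn, C10-C12 forms and O13-C7 breaks. C1-O13 rises to a double bond, as does C7-C6, and C6-C12 drops to a single bond. In the product, C10 is a saturated ring carbon carrying the allyl chain, and the ring has its carbon-carbon double bonds at C5-C9 and C4-C2. The transition state is a chair: the six atoms of the ring in which the bonds form and break lie roughly as in the chair form of cyclohexane.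

From these structures one would expect the loss of the aromatic ring to be a large cost. The forecaster reasoned that the new carbon-oxygen double bond and the conjugated dienone would repay that cost only in part. It concluded that the product should lie above the ether. The forecaster argued that the transition state would pay part of that cost already, with the new carbon-carbon bond only partly formed. That climb should exceed the climb of an analogous purely aliphatic shift.

Several numbers can be quoted for one saddle point, all of them correct, so the convention comes before any of them. What follows is electronic energy at ωB97M-V/def2-TZVP on geometries from B3LYP-D3(BJ)/def2-SVP in the gas phase, with each barrier counted from the reactant at its lowest located minimum, wherever nothing else is named. The climb to the chair saddle point is a barrier that comes to 40.2 kcal/mol in electronic energy above the reactant at its lowest located minimum at ωB97M-V/def2-TZVP//B3LYP-D3(BJ)/def2-SVP in the gas phase. The blind forecast of 32.0 kcal/mol for the barrier in electronic energy above the reactant at its lowest located minimum at ωB97M-V/def2-TZVP//B3LYP-D3(BJ)/def2-SVP in the gas phase was 8.2 kcal/mol too low. With zero-point energy included, the step has a barrier that comes to 38.9 kcal/mol in electronic energy with zero-point energy above the reactant at its lowest located minimum at ωB97M-V/def2-TZVP//B3LYP-D3(BJ)/def2-SVP in the gas phase. Enthalpy is the next kind, with a barrier that comes to 38.5 kcal/mol in enthalpy above the reactant at its lowest located minimum at ωB97M-V/def2-TZVP//B3LYP-D3(BJ)/def2-SVP in the gas phase. Passing to free energy with harmonic vibrations, the calculation arrives at a barrier that comes to 40.3 kcal/mol in free energy (harmonic, 1 atm) above the reactant at its lowest located minimum at ωB97M-V/def2-TZVP//B3LYP-D3(BJ)/def2-SVP in the gas phase. Grimme's treatment of the low modes yields a barrier that comes to 39.7 kcal/mol in free energy (low modes after Grimme, 1 atm) above the reactant at its lowest located minimum at ωB97M-V/def2-TZVP//B3LYP-D3(BJ)/def2-SVP in the gas phase. The standard state of a free energy names the reference at which each species is counted: a fixed pressure for a gas, a fixed concentration for a dissolved species. On the molar standard state, the harmonic treatment yields a barrier that comes to 40.3 kcal/mol in free energy (harmonic, 1 M) above the reactant at its lowest located minimum at ωB97M-V/def2-TZVP//B3LYP-D3(BJ)/def2-SVP in the gas phase. Grimme's treatment on that standard state yields a barrier that comes to 39.7 kcal/mol in free energy (low modes after Grimme, 1 M) above the reactant at its lowest located minimum at ωB97M-V/def2-TZVP//B3LYP-D3(BJ)/def2-SVP in the gas phase.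

The step ends with an 11.4 kcal/mol reaction energy in electronic energy between the minima at the two ends of the path at B3LYP-D3(BJ)/def2-SVP in the gas phase. It has a 9.6 kcal/mol reaction energy in electronic energy between the minima at the two ends of the path at ωB97M-V/def2-TZVP//B3LYP-D3(BJ)/def2-SVP in the gas phase. It also shows an 8.3 kcal/mol reaction energy in electronic energy between the reactant and the product, each at its lowest located minimum at ωB97M-V/def2-TZVP//B3LYP-D3(BJ)/def2-SVP in the gas phase. The blind forecast of 7.0 kcal/mol for the reaction energy in electronic energy between the reactant and the product, each at its lowest located minimum at ωB97M-V/def2-TZVP//B3LYP-D3(BJ)/def2-SVP in the gas phase was 1.3 kcal/mol too low, which counts as a hit.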